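I begin with what is drawn. The dipole `C/[N:1]=[N+:9](\C)[N-:8]C(C)=O` is a chain of three nitrogens. N8 at one end carries an acetyl group and a formal minus charge. N9 in the middle carries a methyl group and a formal plus charge. N1 at the other end carries a methyl group. The partner is the alkyne `[CH:3]#[C:7]c1ccoc1`. C3 is its terminal carbon and keeps a hydrogen. C7 is its internal carbon and carries the furan ring.

Each end of the dipole can meet each end of the alkyne. That gives me a fork with two branches. Path 1 joins N1 to C3 and N8 to C7: `CC(=O)[N-:8]/[N+:9](C)=[N:1]/C.c1cc([C:7]#[CH:3])co1>>CC(=O)[N:8]1[N:9](C)[N:1](C)[CH:3]=[C:7]1c1ccoc1`. Path 2 joins N1 to C7 and N8 to C3: `CC(=O)[N-:8]/[N+:9](C)=[N:1]/C.c1cc([C:7]#[CH:3])co1>>CC(=O)[N:8]1[N:9](C)[N:1](C)[C:7](c2ccoc2)=[CH:3]1`. Two bonds form on each path. N1-N9 drops to a single bond on both, and the triple bond between C3 and C7 ends up double. Each product is a five-membered ring of three nitrogens and two carbons. In `CC(=O)[N:8]1[C:7](c2ccoc2)=[CH:3][N:1](C)[N:9]1C` the furan ring stands on the carbon next to N8. In `CC(=O)[N:8]1[CH:3]=[C:7](c2ccoc2)[N:1](C)[N:9]1C` it stands on the carbon next to N1.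

Which pairing would one pick from the structures alone? The forecaster reasoned that the formal minus charge would make N8 the nucleophilic end of the dipole. It thought that N1 would be the electrophilic end. The forecaster reasoned that the furan ring would donate electrons into the alkyne. It thought that C3 would be the nucleophilic carbon. It reasoned that C7 would accept electrons best by spreading positive character into the furan ring. The forecaster judged that the pairing should join N8 to C7 and N1 to C3. It thought that path 2 would be a mismatched pairing. The forecaster expected that path 1 would have the lower barrier and guessed a size for the gap.

Unless something else is named, an energy here is an electronic energy at ωB97M-V/def2-TZVP on geometries from B3LYP-D3(BJ)/def2-SVP in the gas phase, and a barrier is counted from the separated molecules. The blind forecast that path 1 would have the lower barrier does not hold: the barrier in electronic energy above the separated molecules at ωB97M-V/def2-TZVP//B3LYP-D3(BJ)/def2-SVP in the gas phase on path 2, 12.4 kcal/mol, is lower than that on path 1, 15.7 kcal/mol. On the size of the gap, the blind forecast of 2.5 kcal/mol for the gap by which path 1 would lie below the other, both barriers taken in electronic energy above the separated molecules at ωB97M-V/def2-TZVP//B3LYP-D3(BJ)/def2-SVP in the gas phase, came out 5.8 kcal/mol too large.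

Now I go to the saddle points, one path at a time. The bond orders are of Wiberg's kind, in the IAO basis, at B3LYP-D3(BJ)/def2-SVP. I take path 1 now. Its saddle point shows lengths of 1.96 Å for N1-C3 and 2.44 Å for N8-C7 at the transition state of path 1. N1-C3 is further along than N8-C7 at the transition state of path 1. The two forming bonds have made 28% of their change in bond order on average at the transition state of path 1.

I turn to path 2. At its transition state the reacting atoms form a ring of five atoms. The optimised structure has lengths of 2.24 Å for N1-C7 and 2.08 Å for N8-C3 at the transition state of path 2. The two forming bonds have made 31% of their change in bond order on average.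

I now set the two paths side by side. The barrier in electronic energy above the separated molecules at ωB97M-V/def2-TZVP//B3LYP-D3(BJ)/def2-SVP in the gas phase of path 1 lies 3.3 kcal/mol above that of path 2. Path 2 is favoured over path 1, of the paths computed.

What sets the two saddle points apart? I ask about the balance of the two new bonds. The synchronicity at the transition state of path 1, 0.69, is smaller than that at the transition state of path 2, 0.93. How far have those bonds come? The mean share of their change in bond order that the two forming bonds have made at the transition state of path 2, 31%, and that at the transition state of path 1, 28%, are about the same. Where on the path do the saddle points stand? The transition state is early in both paths.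

Next I look at the two rings at the end of the paths. The reaction energy in electronic energy between the separate, relaxed molecules of the two sides at ωB97M-V/def2-TZVP//B3LYP-D3(BJ)/def2-SVP in the gas phase on path 1, -63.6 kcal/mol, is higher than that on path 2, -66.7 kcal/mol.

I end with the barriers at the level of the geometries. The barrier in electronic energy above the separated molecules at B3LYP-D3(BJ)/def2-SVP in the gas phase on path 2, 6.6 kcal/mol, and that on path 1, 7.6 kcal/mol, are about the same.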